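How far along its path does the saddle point of this step lie, and how does that stand among other steps of its kind?

Let us start at the reactant end of the path, where no bond has begun to change and two separate molecules stand side by side. The whole step, as drawn, is `O=C(c1ccco1)[CH:2]=[CH2:8].C[C:9](=[O:7])[O:3][OH:10]>>O=C(c1ccco1)[C@H:2]1[CH2:8][O:10]1.C[C:9]([OH:7])=[O:3]`. The step drawn here, read from left to right, is an epoxidation of an alkene by a peracid (the Prilezhaev reaction).

Take the alkene, `O=C(c1ccco1)[CH:2]=[CH2:8]`. Its double bond joins C2 and C8. C8 is a methylene end with two hydrogens and no other group. C2 carries one hydrogen and a ketone carbonyl group, and the carbon of that carbonyl is bonded in turn to a furan ring, at the ring carbon next to the ring oxygen. So the ketone group stands directly on one end of the double bond that reacts.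

Now the peracid, `C[C:9](=[O:7])[O:3][OH:10]`. C9 carries a methyl group, a double bond to O7 and a single bond to O3. O3 is bonded onward to O10, and O10 carries the hydrogen H10.

Which bonds must change to reach the products? O10 is the atom that crosses over to the alkene. C8-O10 forms and C2-O10 forms, leaving O10 bonded to both alkene carbons. C8-C2 drops to a single bond. O10-O3 breaks, and that parts O10 from the peracid. O10-H10 breaks as well, and H10 crosses to the other oxygen of the peracid: H10-O7 forms. In the acid that remains, O3-C9 rises to a double bond and C9-O7 drops to a single bond.

The two products are then the epoxide `O=C(c1ccco1)[C@H:2]1[CH2:8][O:10]1` and acetic acid `C[C:9]([OH:7])=[O:3]`. The epoxide holds a three-membered ring of two carbons and one oxygen, and the ketone group with its furan ring stays attached to that ring. In the acid, O3 is the carbonyl oxygen, and the former H10 is bonded to O7.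

How far a bond has come means the share that it has made of its change in Wiberg bond order between the path's two ends; energies are electronic, at B3LYP-D3(BJ)/def2-SVP, in the gas phase, counted from the complex of the two partners. The step has a barrier of 22.8 kcal/mol and a reaction energy of -51.4 kcal/mol. At the saddle point C8-O10 measures 1.84 Å (bond order 0.45), C2-O10 measures 2.22 Å (bond order 0.25), H10-O7 measures 1.62 Å (bond order 0.16), O10-H10 measures 1.02 Å (bond order 0.70) and O10-O3 measures 1.81 Å (bond order 0.53). At the saddle point the several forming and breaking bonds have come 28% of their way on the mean; its class, 120 steps computed alike, has a median of 28%, with eight of ten from 23% to 32%: this step lies inside that span. Of these steps the half with a reaction energy of -52.6 kcal/mol or under has its saddle points at a median of 27%, the other half at 29%: in this class the bonds have come less far at the saddle points of the more downhill steps; this step is of the less downhill half. Beside two other classes computed alike, from the most downhill on, each with its median reaction energy and the median of how far the bonds have come at its saddle points: this step's own class, 120 steps: -52.6 kcal/mol, 28%; 657 steps of the kind a 1,3-dipolar cycloaddition of a diazo compound to an alkene: -23.3 kcal/mol, 34%; 333 steps of the kind a cheletropic loss of carbon monoxide from a cyclic ketone to a diene: +28.4 kcal/mol, 58%. A next step of this step's class has 5 points to allow for around the class's median: eight of ten or more of its steps keep within that; less far the more downhill that next step is. At the more reliable ωB97M-V/def2-TZVP the median reaction energy for the 1,3-dipolar cycloaddition of a diazo compound to an alkene would be about -31 kcal/mol in place of -23.3 kcal/mol.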